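Bonds to make and break, read off `C/[N:8]=[C:4](C)/[CH:9]=[C:1](/C)[O:2][C:3](C)=O>>C[N:8](/[C:4](C)=[CH:9]\[C:1](C)=[O:2])[C:3](C)=O`: N8-C3 is the new bond, and O2-C3 is lost. As drawn, from left to right, this step is a 1,5-shift of an acyl group from oxygen to nitrogen.

Now the reactant, atom by atom. It is an open chain, with no ring anywhere. N8 carries a methyl group and is double-bonded to C4. C4 carries a methyl group and is joined to C9, which bears a single hydrogen. C9 is double-bonded to C1, and C1 carries a methyl group and O2. O2 links C1 to C3, the carbon of an acetyl group, with its own methyl group and its carbonyl oxygen. So one end of the molecule is an imine and the other an enol acetate, and N8 and O2 are the end atoms of the five-atom chain N8, C4, C9, C1, O2. No atom carries a formal charge on either side, and the two structures are isomers.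

The acetyl group leaves O2 and lands on N8, and the chain between them has to rewrite its double bonds as well: C4-C9 rises to a double bond, C1-O2 rises to a double bond, N8-C4 drops to a single bond, and C9-C1 drops to a single bond. C3 keeps its methyl group and its carbonyl oxygen, and swaps its oxygen partner for a nitrogen one.

New in the product: N8 is an amide nitrogen bearing its methyl group, C4 and C3; O2 is the carbonyl oxygen of a ketone at C1; and the carbon-carbon double bond lies between C4 and C9.

The geometries come from B3LYP-D3(BJ)/def2-SVP; the barriers, electronic energies in the gas phase, count from the reactant at its lowest located minimum. At M06-2X/def2-TZVP this step's barrier is 8.7 kcal/mol, at ωB97M-V/def2-TZVP 8.0 kcal/mol: a move by -0.7 kcal/mol. Its class, 96 steps computed alike, has a median of -0.8 kcal/mol for that change, with eight of ten from -1.8 kcal/mol to -0.5 kcal/mol: this step lies inside that span. A next step of this class computed alike: its barrier at M06-2X/def2-TZVP plus the class's median, give or take 1.0 kcal/mol, is what to expect at ωB97M-V/def2-TZVP: it held in eight of ten or more of these steps. For this step the sum is 7.9 kcal/mol and the barrier at ωB97M-V/def2-TZVP 8.0 kcal/mol: 0.1 kcal/mol apart, within the allowance; with nothing added the two barriers lie 0.7 kcal/mol apart; this step is itself among the 96 steps counted.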